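The question is how high the barrier of this step is, where it stands among the steps of its class, and what to allow for on a next step of that class. As drawn in `N#CC[C:9]#[N+:3][S-:6].CC[C:8](C1CC1)=[O:4]>>CC[C@@:8]1(C2CC2)[S:6][N:3]=[C:9](CC#N)[O:4]1`, C9 carries a methylene group that bears a cyano group, and C8 carries an ethyl group and a cyclopropyl group. The step drawn here, read from left to right, is a 1,3-dipolar cycloaddition of a nitrile sulfide to a carbonyl group.

The nitrile sulfide holds a chain of three atoms: C9, N3 and S6. C9 is triple-bonded to N3, N3 bears a formal positive charge, and S6, the end of the chain, bears a formal negative charge. The other molecule is a ketone: C8 is double-bonded to O4, and its two remaining neighbours are the ethyl group and the cyclopropyl group. That cyclopropyl group is a three-membered carbon ring, and it stands unchanged on both sides of the arrow, as does the cyano group. Both molecules enter whole, and every atom of each stands in the product.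

Each end of the three-atom chain meets one end of the carbonyl group. C9-O4 is a new bond, and S6-C8 is a new bond. O4-C8 drops to a single bond. C9-N3 is drawn as a triple bond on the left of the arrow and as a double bond on the right. What is new in the product is a five-membered ring of C8, S6, N3, C9 and O4. C8 now bears S6, O4, the ethyl group and the cyclopropyl group, four different groups, and the drawn structure gives it one defined configuration. C9 now bears O4 as well as the methylene group. N3 and S6 carry no formal charge in the product.

Electronic energies in the gas phase, barriers from the separated molecules; both levels on geometries from B3LYP-D3(BJ)/def2-SVP. This step's barrier is 2.0 kcal/mol at B3LYP-D3(BJ)/def2-SVP and 4.7 kcal/mol at ωB97M-V/def2-TZVP: it moves by +2.7 kcal/mol. Eight of ten of the 35 steps of its class computed alike show a move between +2.0 kcal/mol and +3.9 kcal/mol, with a median of +2.9 kcal/mol: this step lies inside that span. The barrier at B3LYP-D3(BJ)/def2-SVP with the class's median added came within 1.0 kcal/mol of the barrier at ωB97M-V/def2-TZVP in eight of ten or more of these steps: allow for as much on a next step of the class. This step's own sum, 4.9 kcal/mol, misses its barrier at ωB97M-V/def2-TZVP by 0.2 kcal/mol: within the allowance; with nothing added the two barriers lie 2.7 kcal/mol apart; this step is one of the 35 steps counted.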